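In the furan `CS[c:9]1[cH:6][cH:5][cH:7]o1`, a methylthio group stands on C9, and the ring oxygen links C9 to C7, which carries hydrogen. The aldehyde `[O:1]=[CH:2]CC(F)F` has its carbonyl carbon at C2, and a methylene on C2 bears the difluoromethyl group. The step as drawn is `CS[c:9]1o[cH:7][cH:5][cH:6]1.FC(F)C[CH:2]=[O:1]>>CS[C@@:9]12O[C@@H:7]([CH:5]=[CH:6]1)[O:1][C@@H:2]2CC(F)F`. As drawn, from left to right, this step is a hetero-Diels-Alder reaction of a diene with a heterodienophile. Two bonds form, C9-C2 and C7-O1, and a bridged bicyclic product results. C2-O1, C9-C6 and C5-C7 drop to single bonds, and C6-C5 rises to a double bond. At the transition state the reacting atoms form a ring of six atoms, and the shape is exo.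

How high is the barrier of this step? How does that number change with the kind of energy, and how with the level of theory? Where does the path end?

Throughout, energies are given in electronic energy at ωB97M-V/def2-TZVP//B3LYP-D3(BJ)/def2-SVP in the gas phase and a barrier is counted from the separated molecules, unless something else is named. On that footing, the calculation gives a barrier that comes to 27.7 kcal/mol in electronic energy above the separated molecules at ωB97M-V/def2-TZVP//B3LYP-D3(BJ)/def2-SVP in the gas phase. The zero-point term brings a barrier that comes to 29.7 kcal/mol in electronic energy with zero-point energy above the separated molecules at ωB97M-V/def2-TZVP//B3LYP-D3(BJ)/def2-SVP in the gas phase. The next kind of energy, enthalpy, gives a barrier that comes to 28.7 kcal/mol in enthalpy above the separated molecules at ωB97M-V/def2-TZVP//B3LYP-D3(BJ)/def2-SVP in the gas phase.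

The free energy of activation is the difference in free energy between the saddle point and the separated reactants, at a given temperature and standard state. The harmonic treatment yields a barrier that comes to 44.3 kcal/mol in free energy (harmonic, 1 atm) above the separated molecules at ωB97M-V/def2-TZVP//B3LYP-D3(BJ)/def2-SVP in the gas phase. With the low modes after Grimme, the step has a barrier that comes to 44.4 kcal/mol in free energy (low modes after Grimme, 1 atm) above the separated molecules at ωB97M-V/def2-TZVP//B3LYP-D3(BJ)/def2-SVP in the gas phase. The standard state comes next, and the harmonic treatment now yields a barrier that comes to 42.4 kcal/mol in free energy (harmonic, 1 M) above the separated molecules at ωB97M-V/def2-TZVP//B3LYP-D3(BJ)/def2-SVP in the gas phase. On the same standard state, the low modes after Grimme give a barrier that comes to 42.6 kcal/mol in free energy (low modes after Grimme, 1 M) above the separated molecules at ωB97M-V/def2-TZVP//B3LYP-D3(BJ)/def2-SVP in the gas phase.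

The geometries can also stay fixed while the level of theory changes. Side by side, on the geometries optimised at B3LYP-D3(BJ)/def2-SVP, the saddle point's and those of the minima on both sides, the barrier in electronic energy above the separated molecules in the gas phase comes to 23.9 kcal/mol at B3LYP-D3(BJ)/def2-SVP, 25.7 kcal/mol at PBE0-D3(BJ)/def2-TZVP, 26.0 kcal/mol at ωB97X-D/def2-SVP and 27.7 kcal/mol at ωB97M-V/def2-TZVP. Level by level, set against B3LYP-D3(BJ)/def2-SVP, PBE0-D3(BJ)/def2-TZVP//B3LYP-D3(BJ)/def2-SVP raises the barrier, counted from the separated molecules, by 1.8 kcal/mol; both barriers are in electronic energy in the gas phase. In the next comparison, set against B3LYP-D3(BJ)/def2-SVP, ωB97X-D/def2-SVP//B3LYP-D3(BJ)/def2-SVP raises the barrier, counted from the separated molecules, by 2.1 kcal/mol; both barriers are in electronic energy in the gas phase.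

The step carries an 11.1 kcal/mol reaction energy in electronic energy between the minima at the two ends of the path at ωB97M-V/def2-TZVP//B3LYP-D3(BJ)/def2-SVP in the gas phase. It also carries a 17.1 kcal/mol reaction energy in electronic energy between the minima at the two ends of the path at B3LYP-D3(BJ)/def2-SVP in the gas phase.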